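Two bonds have to form and two have to break in `Fc1ccccc1-[c:1]1nc[cH:9][n:8][n:7]1.C1CC1[C:3]#[CH:5]>>Fc1ccccc1-[c:1]1nc[cH:9][c:3](C2CC2)[cH:5]1.[N:8]#[N:7]`: C1-C5 and C9-C3 form, C1-N7 and N8-C9 break. The ring of `Fc1ccccc1-[c:1]1nc[cH:9][n:8][n:7]1` has six members, three of them nitrogen. The fluorophenyl group stands on C1, and C9 carries a hydrogen and is bonded to N8. In `[CH:5]#[C:3]C1CC1`, C3 carries the cyclopropyl ring and C5 carries the hydrogen. The two alkyne carbons bridge C1 and C9, while N7 and N8 leave as `N#N`. The ring of `Fc1ccccc1-c1cc(C2CC2)ccn1` has six members, one of them nitrogen.

Do these bonds change in one kinetic step, or does the path stop somewhere on the way? The saddle point and the minima on both sides were optimised at B3LYP-D3(BJ)/def2-SVP. The step drawn here, read from left to right, is a Diels-Alder reaction of a triazine or pyridazine with an alkyne in which dinitrogen leaves in the same kinetic step. From the saddle point the path followed at this level leads down to the aromatic ring and dinitrogen; at the bicyclic adduct's geometry, far below the saddle point, it crosses a nearly flat shelf, falling only a little, without stopping at a minimum: on this path cycloaddition and loss of dinitrogen are one step.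

How high is that saddle point? Unless something else is named, barriers are counted from the separated molecules and given in electronic energy, in the gas phase, at B3LYP-D3(BJ)/def2-SVP. For this saddle point the calculation finds a 19.3 kcal/mol barrier above the separated molecules, in electronic energy at B3LYP-D3(BJ)/def2-SVP in the gas phase.

What do other levels give for the same saddle point and the same minima? Each of them is a single point on the structures from that optimisation. The first single point comes to a 29.1 kcal/mol barrier above the separated molecules, in electronic energy at B3LYP/def2-SVP//B3LYP-D3(BJ)/def2-SVP in the gas phase. The next level brings a 16.0 kcal/mol barrier above the separated molecules, in electronic energy at PBE0-D3(BJ)/def2-SVP//B3LYP-D3(BJ)/def2-SVP in the gas phase. Then comes a 21.9 kcal/mol barrier above the separated molecules, in electronic energy at ωB97X-D/def2-SVP//B3LYP-D3(BJ)/def2-SVP in the gas phase. The last level, with a basis set of its own, yields a 19.6 kcal/mol barrier above the separated molecules, in electronic energy at M06-2X/6-31G(d)//B3LYP-D3(BJ)/def2-SVP in the gas phase.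

And the whole reaction, from the two reactants to the pyridine ring and dinitrogen? Over the full step, the calculation has a -101.1 kcal/mol reaction energy between the separate, relaxed molecules of the two sides, in electronic energy at B3LYP-D3(BJ)/def2-SVP in the gas phase. The single points begin with a -97.1 kcal/mol reaction energy between the separate, relaxed molecules of the two sides, in electronic energy at B3LYP/def2-SVP//B3LYP-D3(BJ)/def2-SVP in the gas phase. Next in the series comes a -102.5 kcal/mol reaction energy between the separate, relaxed molecules of the two sides, in electronic energy at PBE0-D3(BJ)/def2-SVP//B3LYP-D3(BJ)/def2-SVP in the gas phase. After it stands a -103.3 kcal/mol reaction energy between the separate, relaxed molecules of the two sides, in electronic energy at ωB97X-D/def2-SVP//B3LYP-D3(BJ)/def2-SVP in the gas phase. The series closes with a -102.9 kcal/mol reaction energy between the separate, relaxed molecules of the two sides, in electronic energy at M06-2X/6-31G(d)//B3LYP-D3(BJ)/def2-SVP in the gas phase.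

How far does each barrier lie from the value at the level of the optimisation? The dispersion term comes in the same place in the series as before: at B3LYP-D3(BJ)/def2-SVP, in electronic energy, the D3(BJ) dispersion term lowers the barrier, counted from the separated molecules, by 9.8 kcal/mol. For the next level, in electronic energy in the gas phase, the change from B3LYP-D3(BJ)/def2-SVP to PBE0-D3(BJ)/def2-SVP//B3LYP-D3(BJ)/def2-SVP lowers the barrier, counted from the separated molecules, by 3.3 kcal/mol. The level after that gives its own shift: in electronic energy in the gas phase, the change from B3LYP-D3(BJ)/def2-SVP to ωB97X-D/def2-SVP//B3LYP-D3(BJ)/def2-SVP raises the barrier, counted from the separated molecules, by 2.6 kcal/mol. The series ends with the level that has its own basis set: in electronic energy in the gas phase, the change from B3LYP-D3(BJ)/def2-SVP to M06-2X/6-31G(d)//B3LYP-D3(BJ)/def2-SVP moves the barrier, counted from the separated molecules, by 0.3 kcal/mol: the two values count as about the same.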